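Which bonds does the step `[CH:8]#[N+:6][S-:5].C=CC(=O)OC[CH:2]=[CH2:4]>>C=CC(=O)OC[C@H:2]1[CH:8]=[N:6][S:5][CH2:4]1` make and lose, and what margin belongs on a further step of its class? As drawn, from left to right, this step is a 1,3-dipolar cycloaddition of a nitrile sulfide to an alkene.

On the left, C8 is the terminal carbon of `[CH:8]#[N+:6][S-:5]`: it carries one hydrogen and is triple-bonded to N6, which has the formal positive charge, and N6 in turn is bonded to S5, which has the formal negative charge. The other molecule, `[CH2:4]=[CH:2]COC(=O)C=C`, is the allyl ester of acrylic acid. Its allyl end is the reacting part: C4 is a terminal methylene carbon, double-bonded to C2, and C2 carries one hydrogen and the methylene group that leads to the ester oxygen. On the right stands one molecule, `C=CC(=O)OC[C@H:2]1[CH:8]=[N:6][S:5][CH2:4]1`, a neutral five-membered ring of three carbons, a nitrogen and a sulfur, with the acrylate ester on a methylene side chain. Two bonds form: C8-C2 joins the carbon end of the nitrile sulfide to the inner alkene carbon, and S5-C4 joins its sulfur end to the terminal one. No bond between two atoms is lost outright: C2-C4 drops to a single bond, and C8-N6, triple on the left, is drawn double on the right. C2, bonded to C8, C4, a hydrogen and the side chain, is drawn as a stereocentre.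

All energies are electronic energies in the gas phase; reaction energies are differences between the separate, relaxed molecules of the two sides; one set of geometries, optimised at B3LYP-D3(BJ)/def2-SVP, serves both levels. From B3LYP-D3(BJ)/def2-SVP to ωB97M-V/def2-TZVP this step's reaction energy goes from -48.5 kcal/mol to -54.6 kcal/mol; the shift is -6.1 kcal/mol. Among the 792 steps counted for this class, the same change of level shifts the reaction energy by -7.6 kcal/mol in the median, by -9.4 kcal/mol to -6.3 kcal/mol in eight of ten; this step is among those counted and lies over that span. With a further step of this class in hand, the reaction energy at ωB97M-V/def2-TZVP is estimated as the one at B3LYP-D3(BJ)/def2-SVP less 7.6 kcal/mol, allowing 1.8 kcal/mol, that span's farthest reach from its median; what the margin covers is the shift's spread among the counted steps, not the error of either level. On this step: -48.5 kcal/mol less 7.6 kcal/mol gives -56.1 kcal/mol; at ωB97M-V/def2-TZVP the calculation gives -54.6 kcal/mol; the two values lie 1.5 kcal/mol apart, inside the margin; a step beyond the span's end nearer the median can still lie inside the margin, which is the span's longer side.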